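`FC(F)(F)/[CH:1]=[CH:2]/[CH:5]=[CH2:7].c1cncc(C[CH:4]=[O:3])c1`

Note to self on this one, structures first. C1 is one end of the four-carbon chain C1, C2, C5, C7 and carries the trifluoromethyl group, and C7 at the other end is a bare methylene end. C4 is the aldehyde carbon, doubly bonded to O3, and it carries a methylene group linked to a pyridine ring.

The reaction as drawn: `FC(F)(F)/[CH:1]=[CH:2]/[CH:5]=[CH2:7].c1cncc(C[CH:4]=[O:3])c1>>FC(F)(F)[C@@H:1]1[CH:2]=[CH:5][CH2:7][O:3][C@H:4]1Cc1cccnc1`.

As drawn, from left to right, this step is a hetero-Diels-Alder reaction of a diene with a heterodienophile.

Reading the two sides, two bonds form, C1-C4 and C7-O3. C2-C5 rises to a double bond, while C1-C2, C5-C7 and C4-O3 each drop to a single bond. The product is a six-membered ring holding O3, with the trifluoromethyl group on C1 and the pyridylmethyl group on the neighbouring C4. At the transition state the reacting atoms form a ring of six atoms, and this path is exo.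

How high should the climb be, going by the structures alone? The forecaster reasoned that the trifluoromethyl group on C1 would make the diene poorer at donating into the carbonyl group. It reasoned that the pyridylmethyl group would do little to activate the carbonyl group. The forecaster judged that a carbonyl group would be a reluctant partner in the absence of a Lewis acid. The forecaster expected a barrier above that of an ordinary all-carbon cycloaddition.

And where should the step end? The forecaster reasoned that turning a carbon-oxygen pi bond and a carbon-carbon pi bond into two sigma bonds would release energy. It expected the release to be smaller than in an all-carbon case because the carbonyl pi bond is strong. It expected the groups on C1 and C4 to cost the ring some energy. It concluded that the product would lie below the separated molecules.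

Now the energies, and the convention comes with them: unless something else is named, an energy here is an electronic energy at ωB97M-V/def2-TZVP on geometries from B3LYP-D3(BJ)/def2-SVP in the gas phase and a barrier is counted from the separated molecules. This saddle point comes with a barrier of 24.3 kcal/mol in electronic energy above the separated molecules at ωB97M-V/def2-TZVP//B3LYP-D3(BJ)/def2-SVP in the gas phase.

On the barrier, the blind forecast of 32.0 kcal/mol for the barrier in electronic energy above the separated molecules at ωB97M-V/def2-TZVP//B3LYP-D3(BJ)/def2-SVP in the gas phase turned out 7.7 kcal/mol too high.

Does the number move with the method? Keeping the structures of the saddle point and of the minima on both sides as B3LYP-D3(BJ)/def2-SVP gave them, the barrier in electronic energy above the separated molecules in the gas phase is 17.1 kcal/mol at B3LYP-D3(BJ)/def2-SVP, 15.9 kcal/mol at B3LYP-D3(BJ)/6-31G(d), 20.8 kcal/mol at ωB97X-D/def2-SVP, 25.9 kcal/mol at ωB97X-D/def2-TZVP and 24.3 kcal/mol at ωB97M-V/def2-TZVP.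

The shifts against the level of the geometries come next. Going through them, from B3LYP-D3(BJ)/def2-SVP to B3LYP-D3(BJ)/6-31G(d)//B3LYP-D3(BJ)/def2-SVP the barrier, counted from the separated molecules, falls by 1.2 kcal/mol; both barriers are in electronic energy in the gas phase. Next, from B3LYP-D3(BJ)/def2-SVP to ωB97X-D/def2-SVP//B3LYP-D3(BJ)/def2-SVP the barrier, counted from the separated molecules, rises by 3.7 kcal/mol; both barriers are in electronic energy in the gas phase. Then, from B3LYP-D3(BJ)/def2-SVP to ωB97X-D/def2-TZVP//B3LYP-D3(BJ)/def2-SVP the barrier, counted from the separated molecules, rises by 8.8 kcal/mol; both barriers are in electronic energy in the gas phase.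

Solvent comes in at the end of the list. The barrier, counted from the separated molecules, rises by 1.6 kcal/mol on the way from the gas phase into a conductor-like polarizable continuum model of toluene, at B3LYP-D3(BJ)/def2-SVP, in electronic energy, and the barrier, counted from the separated molecules, rises by 2.0 kcal/mol on the way from the gas phase into the SMD (solvation model based on density) continuum model of toluene, at B3LYP-D3(BJ)/def2-SVP, in electronic energy. In the second medium, the barrier, counted from the separated molecules, rises by 3.1 kcal/mol on the way from the gas phase into a conductor-like polarizable continuum model of acetonitrile, at B3LYP-D3(BJ)/def2-SVP, in electronic energy, and the barrier, counted from the separated molecules, rises by 2.8 kcal/mol on the way from the gas phase into the SMD (solvation model based on density) continuum model of acetonitrile, at B3LYP-D3(BJ)/def2-SVP, in electronic energy.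

So where does the step lead? This step delivers a reaction energy that comes to -24.3 kcal/mol in electronic energy between the minima at the two ends of the path at ωB97M-V/def2-TZVP//B3LYP-D3(BJ)/def2-SVP in the gas phase. The geometry's own method gives a reaction energy that comes to -21.6 kcal/mol in electronic energy between the minima at the two ends of the path at B3LYP-D3(BJ)/def2-SVP in the gas phase. The calculation also has a reaction energy that comes to -29.4 kcal/mol in electronic energy between the separate, relaxed molecules of the two sides at ωB97M-V/def2-TZVP//B3LYP-D3(BJ)/def2-SVP in the gas phase.

The blind forecast of -15.0 kcal/mol for the reaction energy in electronic energy between the separate, relaxed molecules of the two sides at ωB97M-V/def2-TZVP//B3LYP-D3(BJ)/def2-SVP in the gas phase turned out 14.4 kcal/mol too high.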